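`CC(C)(C)[N+:4](=[CH2:9])[O-:6].CO[C:8]#[CH:5]`

The bonds C9-C8 and O6-C5 are the ones to be made in `CC(C)(C)[N+:4](=[CH2:9])[O-:6].CO[C:8]#[CH:5]>>CO[C:8]1=[CH:5][O:6][N:4](C(C)(C)C)[CH2:9]1`. The step drawn here, read from left to right, is a 1,3-dipolar cycloaddition of a nitrone to an alkyne. The nitrone is a chain of three atoms, C9, N4 and O6. C9 is a methylene end, double-bonded to N4. N4 bears the formal positive charge and a tert-butyl group, and O6 bears the formal negative charge and is singly bonded to N4. The alkyne has its triple bond between C8 and C5. C8 carries a methoxy group through the oxygen of that group, and C5 carries one hydrogen. The methoxy-bearing C8 bonds to the methylene carbon C9, and the hydrogen-bearing C5 bonds to the nitrone oxygen O6. C9-N4 drops to a single bond, and C8-C5 drops to a double bond. The product is a five-membered ring in the order N4, O6, C5, C8, C9, and both formal charges are gone from it. Barriers are told in electronic energy, at B3LYP-D3(BJ)/def2-SVP; a solvent model enters by single points alone, on the geometries optimised in the gas phase; as its zero a barrier has the separated molecules. This step's barrier is 8.7 kcal/mol in the gas phase and 10.6 kcal/mol in a conductor-like polarizable continuum model of toluene, and the shift is +1.9 kcal/mol. Across the 474 steps counted in this class, the same change of medium shifts the barrier by +2.1 kcal/mol in the median, and by +1.3 kcal/mol to +2.7 kcal/mol in eight of ten; this step is one of the counted; it lies within that span. Should a further step of the class come up, the barrier in the conductor-like model of toluene is estimated as the one in the gas phase plus 2.1 kcal/mol; that estimate has a margin of 0.8 kcal/mol (so far does the span reach from its median); the margin tells how well the one medium's barrier can stand in for the other's, nothing on the continuum model's accuracy. Carried out on this step, the rule gives 8.7 kcal/mol plus 2.1 kcal/mol, that is 10.8 kcal/mol, beside 10.6 kcal/mol computed in the conductor-like model of toluene; the two lie 0.2 kcal/mol apart, inside the margin; without the 2.1 kcal/mol of the rule the gap is 1.9 kcal/mol.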